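`CO/[CH:4]=[CH:6]\[O:3][CH2:1][C:7]#[CH:2]>>CO[C@H:4]([CH:2]=[C:7]=[CH2:1])[CH:6]=[O:3]`

`c1ccc(/[CH:4]=[CH:6]\[O:3][CH2:1][C:7]#[CH:2])cc1>>c1ccc([C@@H:4]([CH:2]=[C:7]=[CH2:1])[CH:6]=[O:3])cc1`

One class holds both reactions shown: taken from left to right as drawn, either one is a propargyl Claisen-type [3,3]-sigmatropic rearrangement to an allene.

The single change between the two structures is the group on C4: methoxy in the methoxy member, phenyl in the phenyl member. The left-hand side of each reaction is an open-chain ether in which O3 links C6, one end of the C4-C6 double bond, to the methylene carbon C1, and C1 carries C7, which is triple-bonded to the terminal carbon C2. The right-hand side is an aldehyde that bears an allene: C6 is the aldehyde carbon, and C2, C7 and C1 form the allene chain, with C1 as its methylene end. In both reactions, C4-C2 is a new bond that the left-hand side lacks, and O3-C1 is lost. C6-O3 rises to a double bond, C4-C6 drops to a single bond, C1-C7 rises to a double bond, and C7-C2 drops from a triple to a double bond. On each side the changed group is attached directly to C4, an atom whose bonds change: on the left-hand side C4 is a doubly bonded carbon of the chain, and on the right-hand side it is a saturated carbon joined to C6, to C2, to the group and to one hydrogen.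

The four numbers rest on the structures optimised at B3LYP-D3(BJ)/def2-SVP, on which the harmonic frequencies are computed at the same level; the reaction energies compared come from the single level B3LYP-D3(BJ)/def2-SVP, for the gas phase; a reaction energy is, for both members, the difference between the reactant and the product, each at its lowest located minimum, left-hand side subtracted from right-hand side; reaction energies are ranked with their signs, the more negative being the lower, and not ranked at 1.0 kcal/mol or less apart; in the free energies the temperature is 298.15 K and each molecule is an ideal gas at 1 atm.

In electronic energy, -23.1 kcal/mol is computed as the reaction energy of the methoxy member, -19.9 kcal/mol as that of the phenyl member, so that the methoxy member lies 3.2 kcal/mol lower.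

The reaction energies in free energy are -24.6 kcal/mol (the methoxy member) and -20.4 kcal/mol (the phenyl member): the methoxy member is lower in reaction energy by 4.2 kcal/mol.

The phenyl member's reaction energy less the methoxy member's equals the energy of an exchange on paper, in which the phenyl member's reaction runs forwards and the methoxy member's backwards.

From electronic energy to free energy, -1.5 kcal/mol is the shift of the methoxy member's reaction energy and -0.5 kcal/mol that of the phenyl member's; the difference was +3.2 kcal/mol and becomes +4.2 kcal/mol: a change of 1.0 kcal/mol.

In this class, where 79 pairs of 54 reactions are counted, one reaction energy shifts by 1.2 kcal/mol and a pair's difference by 0.9 kcal/mol (median sizes); in eight pairs out of ten the difference changes by 1.5 kcal/mol at most; ranking is possible in electronic energy for 69 pairs: in free energy the ranking comes out the same in 67, opposite in none, too close to call in 2; that count includes this pair.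

If a further pair from the class is to be judged, carry the difference in electronic energy over unchanged; eight times out of ten the difference in free energy lies within 1.5 kcal/mol of that; of the 69 ranked pairs the ranking survives in 67; the 0.9 kcal/mol of a difference compares with 1.2 kcal/mol for a reaction energy on its own: larger, though not double; the counts compare one setting with the other and give no verdict on the harmonic treatment.

The rule, applied to this pair, misses by 1.0 kcal/mol, within the 1.5 kcal/mol allowed; in electronic energy as in free energy, the lower reaction energy belongs to the methoxy member.

How often such an estimate holds was counted on some computed cases of the class; for further cases it may hold less often.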